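`C[c:5]1non[c:2]1[NH:4][C:1](COc1cccc2ccccc12)=[O:3]`

The part that moves is the bond C1-N4 of this molecule: `C[c:5]1non[c:2]1[NH:4][C:1](COc1cccc2ccccc12)=[O:3]`. The step is a rotation about the bond from carbon to nitrogen in an N-aryl amide. At one end of this axis stands the carbonyl carbon C1, which bears O3 and a methylene group; the oxygen on that methylene leads on to a naphthalene ring system. At the other end stands N4, which bears H4 and C2. C2 belongs to an oxadiazole ring, and the adjacent ring carbon C5 carries a methyl group. No bond forms or breaks, and start and end are drawn alike. The neural network potential OrbMol v2 gave the energies and geometries. The drawing leaves several matters open. Which neighbour of N4 faces O3 at each end of the motion? By which path do those neighbours pass the carbonyl group? How far does the axis stretch at the top, and does N4 keep its geometry there? Does the oxadiazole ring stay still against the amide? What does the passage cost in energy?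

The ends of the motion come first. In the form it leaves C2 stands on the side of O3, and in the form it reaches H4 does. The dihedral angle O3-C1-N4-H4 passes from about -165° through 74° in the transition state to about 0°, and the dihedral angle O3-C1-N4-C2 is about -5° in the form it leaves, -57° in the transition state and about -175° in the form it reaches. At the transition state C2 and H4 straddle the carbonyl plane and lean toward O3. The bond readings follow the angles. C1-N4 reads 1.46 Å at the saddle, against 1.38 Å in the form it leaves and 1.39 Å in the form it reaches. At the transition state C1-O3 reads 1.19 Å; it is 1.20 Å in the form it leaves and 1.20 Å in the form it reaches. The geometry at the nitrogen comes after them. The sum of the three bond angles at N4 moves from 357° through about 340° at the saddle point to 360°. C2-N4 turns as well on the way, and in the form it leaves the twist about C2-N4 (zero when flat) is about 50°, at the saddle point about 35°, in the form it reaches about 5°. OrbMol v2 imitates ωB97M-V/def2-TZVPD. The energies complete the account. Values are gas-phase electronic energy, measured from the starting form. The passage over the top costs a 15.1 kcal/mol barrier. The path started from one starting conformer. Counted from the start, the final form is 1.3 kcal/mol higher. The final form faces a return barrier of 13.8 kcal/mol. Only one of the two paths over the top was followed.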